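How high is the barrier of this step, and how far does the number differ from one level of theory to the next?

Let us begin with the step as drawn, `CCO[C@H:5]1[C:9](=O)[C:4](C)=[C:3]1C>>CCO/[CH:5]=[C:3](\C)[C:4](C)=[C:9]=O`, and with the groups on the reacting atoms. C5 carries the ethoxy group and a hydrogen, and it is bonded to C9 and C3. C9 is the carbonyl carbon. C3 and C4 each carry a methyl group, and the double bond of the reactant joins them. These four carbons form a four-membered ring in the reactant.

Now put the two sides next to each other. C9-C5 breaks, and the ring is gone. C4-C3 drops to a single bond. C3-C5 rises to a double bond, and C9-C4 rises to a double bond as well. The ethoxy group stays on C5, and each methyl group stays on its carbon.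

As drawn, from left to right, this step is an electrocyclic ring opening of a cyclobutenone to a vinylketene.

That leaves two questions for the calculation. How high does the saddle point stand above the reactant? And where does the product lie relative to the reactant? The saddle point and the minima on both sides were optimised at B3LYP-D3(BJ)/def2-SVP. Every other level below is a single-point energy on those same geometries. The level is B3LYP-D3(BJ)/def2-SVP in the gas phase and the energies are given in electronic energy, unless something else is named; a barrier is counted from the reactant at its lowest located minimum.

For this step, the calculation finds a 24.0 kcal/mol barrier in electronic energy above the reactant at its lowest located minimum at B3LYP-D3(BJ)/def2-SVP in the gas phase. The same structures give a reaction energy in electronic energy between the separate, relaxed molecules of the two sides at B3LYP-D3(BJ)/def2-SVP in the gas phase that comes to 2.0 kcal/mol.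

Now for the other levels, one at a time, beginning with the other basis set. This change brings a 24.5 kcal/mol barrier in electronic energy above the reactant at its lowest located minimum at B3LYP-D3(BJ)/6-31G(d)//B3LYP-D3(BJ)/def2-SVP in the gas phase. Beside it stands a reaction energy in electronic energy between the separate, relaxed molecules of the two sides at B3LYP-D3(BJ)/6-31G(d)//B3LYP-D3(BJ)/def2-SVP in the gas phase that comes to 3.6 kcal/mol. In electronic energy in the gas phase, the change from B3LYP-D3(BJ)/def2-SVP to B3LYP-D3(BJ)/6-31G(d)//B3LYP-D3(BJ)/def2-SVP moves the barrier, counted from the reactant at its lowest located minimum, by 0.5 kcal/mol, which counts as about the same.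

Two further functionals remain, each with the basis set of the geometry. The first of them yields a 26.5 kcal/mol barrier in electronic energy above the reactant at its lowest located minimum at PBE0-D3(BJ)/def2-SVP//B3LYP-D3(BJ)/def2-SVP in the gas phase. For the two sides of the step, it yields a reaction energy in electronic energy between the separate, relaxed molecules of the two sides at PBE0-D3(BJ)/def2-SVP//B3LYP-D3(BJ)/def2-SVP in the gas phase that comes to 6.6 kcal/mol. In electronic energy in the gas phase, the change from B3LYP-D3(BJ)/def2-SVP to PBE0-D3(BJ)/def2-SVP//B3LYP-D3(BJ)/def2-SVP raises the barrier, counted from the reactant at its lowest located minimum, by 2.5 kcal/mol.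

The second of them yields a 28.7 kcal/mol barrier in electronic energy above the reactant at its lowest located minimum at ωB97X-D/def2-SVP//B3LYP-D3(BJ)/def2-SVP in the gas phase. For the two sides of the step, we have a reaction energy in electronic energy between the separate, relaxed molecules of the two sides at ωB97X-D/def2-SVP//B3LYP-D3(BJ)/def2-SVP in the gas phase that comes to 6.9 kcal/mol. In electronic energy in the gas phase, the change from B3LYP-D3(BJ)/def2-SVP to ωB97X-D/def2-SVP//B3LYP-D3(BJ)/def2-SVP raises the barrier, counted from the reactant at its lowest located minimum, by 4.7 kcal/mol.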